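`COC[C@H]1[C@H](C(=O)OC)[C@@H:9]2[C:2](=O)[O:4][C@H:5]1[CH:3]=[CH:1]2`

The bonds at issue are C9-C2 and C5-O4, in this reaction: `COC[C@H]1[C@H](C(=O)OC)[C@@H:9]2[C:2](=O)[O:4][C@H:5]1[CH:3]=[CH:1]2>>O=[C:2]=[O:4].COC[C@H]1[C@H](C(=O)OC)[CH:9]=[CH:1][CH:3]=[CH:5]1`. Both of them break, and nothing forms between atoms that were apart in the reactant.

The step drawn here, read from left to right, is a retro-Diels-Alder loss of carbon dioxide from the bicyclic adduct of a 2-pyrone and an alkene.

Start with the reactant, `COC[C@H]1[C@H](C(=O)OC)[C@H:9]2[CH:1]=[CH:3][C@@H:5]1[O:4][C:2]2=O`. It is a bridged bicycle with C9 and C5 as its bridgeheads, and three bridges of two atoms each run between them. One bridge is C2 and O4: C2 is a carbonyl carbon bonded to C9 and O4, and O4 is bonded to C2 and C5. Another bridge is C1 and C3, joined by the one carbon-carbon double bond of the ring system, with C1 bonded to C9 and C3 bonded to C5. The third bridge is two unlabelled saturated carbons.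

Now what sits at the reacting atoms. C9 carries one hydrogen, and its unlabelled neighbour carries the methyl ester group. C5 also carries one hydrogen, and its unlabelled neighbour carries the methoxymethyl group. Neither bridgehead bears a substituent of its own beyond that hydrogen; both groups stand on the adjacent carbons. C1 and C3 carry one hydrogen each. C2 has its carbonyl oxygen, and O4 has no further substituent.

On the product side, `O=[C:2]=[O:4]` is made of C2, O4 and the carbonyl oxygen. The other product, `COC[C@@H]1[CH:5]=[CH:3][CH:1]=[CH:9][C@H]1C(=O)OC`, is a six-membered carbon ring with two double bonds. Walking round it: C9, C1, C3, C5, then the two unlabelled carbons, which stay saturated and keep the methyl ester group and the methoxymethyl group.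

Bond by bond, in the same step: C9-C1 rises to a double bond, and C3-C5 rises to a double bond. C1-C3 drops to a single bond. O4-C2 rises to a double bond, so C2 ends with two double bonds to oxygen. No bond inside the methyl ester group or the methoxymethyl group changes in the drawing.

What is left to ask: how far have C9-C2 and C5-O4 come at the saddle point, and where does this step stand among its like?

Energies are electronic, at B3LYP-D3(BJ)/def2-SVP in the gas phase, counted from the minimum at the reactant end of the path; how far a bond has come means the share made of its change in Wiberg bond order between the path's two ends. This step's barrier is 32.3 kcal/mol and its reaction energy -9.0 kcal/mol. The saddle point has C9-C2 at 1.77 Å (bond order 0.61) and C5-O4 at 2.20 Å (bond order 0.27). 53%: so far, on the mean, the two breaking bonds have come at the saddle point; over 246 steps of the class, computed alike, the median is 54%, and the middle eight tenths run from 53% to 55%: this step lies at the lower edge of that span, within a point of its end. Of these steps the half with a reaction energy of -9.5 kcal/mol or under has its saddle points at a median of 54%, the other half at 54%: within a point of each other: in this class the two halves do not part; this step is of the less downhill half. Its class beside two others computed alike, in the order of their median reaction energies; each gives that median and the median of how far the bonds have come at the saddle points: 105 steps of the kind a 1,3-dipolar cycloaddition of a carbonyl oxide to an alkene: -52.4 kcal/mol, 21%; this step's own class, 246 steps: -9.5 kcal/mol, 54%; 60 steps of the kind a four-centre elimination of a hydrogen halide: +14.1 kcal/mol, 50%. Over the steps of this step's class the bond in C9-C2's place is the further along at the saddle point in 0 of every 100, the one in C5-O4's place in 100; in 0 the two are level or no call can be made; in this step C5-O4 is the further along. Within one point of the median of this step's class: there lie eight of ten or more of its steps, and so much a next step of the class has to allow for. With the geometries unchanged, a better level, ωB97M-V/def2-TZVP, gives this step a barrier of 39.5 kcal/mol.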